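`c1nc(c(cc1)NC(c1[c:2]c(c(c(c1)C(F)(F)F)Cc1c2c(ccc1)cccc2)N(C(CCl)=O)C[CH:4]=[CH2:1])=O)Cl`

Student: Does this ring closure cost much?

Tutor: Let me sharpen that: how high is the barrier for C2 to bond to C4? We begin with the structures, and the step as drawn is `c1nc(c(cc1)NC(c1[c:2]c(c(c(c1)C(F)(F)F)Cc1c2c(ccc1)cccc2)N(C(CCl)=O)C[CH:4]=[CH2:1])=O)Cl>>C(c1c2[c:2](c(cc1C(F)(F)F)C(=O)Nc1cccnc1Cl)[C@@H:4](CN2C(=O)CCl)[CH2:1])c1cccc2c1cccc2`. In the reactant, C2 is a carbon of the benzene ring and carries the unpaired electron. One ring neighbour of C2 bears the amide group, and the other bears a nitrogen. That nitrogen holds a chloroacetyl group and the allyl group, whose alkene carbons are C4 and the terminal C1. In the product, C4-C2 is a new bond, C1-C4 turns into a single bond, and C1 is a methylene end with the unpaired electron. As drawn, one bond forms and none breaks. In kind, the step is a five-membered ring closure by an aryl radical onto an allyl group.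

So two questions are open. How far apart are C4 and C2 at the saddle point, and how much has the alkene bond stretched there? The reactant shows a C1-C4 separation of 1.33 Å at the reactant end. The transition state shows C1-C4 at 1.35 Å in the transition structure, beside C4-C2 of length 2.29 Å at the saddle point. The product shows C1-C4 at 1.49 Å at the product end, beside C4-C2 of length 1.52 Å at the path's product end.

Now for your question about the cost. For the energies, values are gas-phase electronic energy, counted from the path's first minimum. Structures and energies stem from the neural network potential OrbMol v2. The closure faces a barrier of 4.0 kcal/mol. And where does the step finish? It comes with a -30.0 kcal/mol reaction energy, from one end of the path to the other. One starting conformer underlies the barrier. The potential imitates ωB97M-V in def2-TZVPD.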